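Start with `CC(=O)[C:6]1=[CH:2][C@@H:3]2CC[C@H:7]1[C:9]2=[O:4]` as drawn, and with what sits where. An acetyl group sits on C6, and C6 is doubly bonded to C2. C9 carries O4 as a ketone and bridges C3 and C7, which two methylene groups also link. C7 is bonded to C6, so the carbon with the acetyl group stands next to one end of the bridge. The six-membered ring holds C6, C2, C3, the two methylene carbons and C7.

What has to happen in this step? C3-C9 breaks, C7-C9 breaks and C9-O4 rises to a triple bond, so C9 leaves with O4 as carbon monoxide, `[C-]#[O+]`. The ring that stays is `CC(=O)[C:6]1=[CH:7]CC[CH:3]=[CH:2]1`: C3-C2 rises to a double bond, C6-C7 rises to a double bond, and C2-C6 drops to a single bond.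

A barrier is always a barrier at some level, so the level has to be known. The saddle point and the minima on both sides were optimised at B3LYP-D3(BJ)/def2-SVP, and each other level here is a single point on those geometries. What follows is electronic energy at B3LYP-D3(BJ)/def2-SVP in the gas phase wherever nothing else is named, with each barrier counted from the reactant at its lowest located minimum. How far does the number differ from level to level? And what does the reaction energy come to at each of them?

Take the changes of level one at a time, and ask of each what it does to the barrier. In electronic energy in the gas phase, the change from B3LYP-D3(BJ)/def2-SVP to B3LYP/6-31G(d)//B3LYP-D3(BJ)/def2-SVP moves the barrier, counted from the reactant at its lowest located minimum, by 0.7 kcal/mol, which counts as about the same. The next single point uses that same basis set. In electronic energy in the gas phase, the change from B3LYP-D3(BJ)/def2-SVP to B3LYP-D3(BJ)/6-31G(d)//B3LYP-D3(BJ)/def2-SVP lowers the barrier, counted from the reactant at its lowest located minimum, by 1.3 kcal/mol. With that basis set still in place, the functional is now exchanged. In electronic energy in the gas phase, the change from B3LYP-D3(BJ)/def2-SVP to M06-2X/6-31G(d)//B3LYP-D3(BJ)/def2-SVP raises the barrier, counted from the reactant at its lowest located minimum, by 1.7 kcal/mol. The final change asked about brings a new functional and a new basis set at once. In electronic energy in the gas phase, the change from B3LYP-D3(BJ)/def2-SVP to PBE0-D3(BJ)/def2-TZVP//B3LYP-D3(BJ)/def2-SVP raises the barrier, counted from the reactant at its lowest located minimum, by 4.6 kcal/mol.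

Shifts alone leave one thing open: what is the barrier itself at each level? On the geometries optimised at B3LYP-D3(BJ)/def2-SVP, the saddle point's and those of the minima on both sides, the barrier in electronic energy above the reactant at its lowest located minimum in the gas phase comes to 32.7 kcal/mol at B3LYP-D3(BJ)/def2-SVP, 32.0 kcal/mol at B3LYP/6-31G(d), 31.5 kcal/mol at B3LYP-D3(BJ)/6-31G(d), 33.7 kcal/mol at M06-2X/6-311+G(d,p), 34.5 kcal/mol at M06-2X/6-31G(d) and 37.3 kcal/mol at PBE0-D3(BJ)/def2-TZVP.

Now the two ends of the step: what separates `CC(=O)C1=C[C@@H]2CC[C@H]1C2=O` from its two products once they stand apart? For the geometry's own level the calculation gives a reaction energy of 10.0 kcal/mol in electronic energy between the separate, relaxed molecules of the two sides at B3LYP-D3(BJ)/def2-SVP in the gas phase. The same question, put to the single points, brings a reaction energy of 6.3 kcal/mol in electronic energy between the separate, relaxed molecules of the two sides at B3LYP/6-31G(d)//B3LYP-D3(BJ)/def2-SVP in the gas phase and a reaction energy of 10.3 kcal/mol in electronic energy between the separate, relaxed molecules of the two sides at B3LYP-D3(BJ)/6-31G(d)//B3LYP-D3(BJ)/def2-SVP in the gas phase. Then come a reaction energy of 6.0 kcal/mol in electronic energy between the separate, relaxed molecules of the two sides at M06-2X/6-311+G(d,p)//B3LYP-D3(BJ)/def2-SVP in the gas phase and a reaction energy of 9.2 kcal/mol in electronic energy between the separate, relaxed molecules of the two sides at M06-2X/6-31G(d)//B3LYP-D3(BJ)/def2-SVP in the gas phase. The final single point yields a reaction energy of 16.5 kcal/mol in electronic energy between the separate, relaxed molecules of the two sides at PBE0-D3(BJ)/def2-TZVP//B3LYP-D3(BJ)/def2-SVP in the gas phase.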